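`CC(C)O[C:2]1=[C:3](C)[CH2:1][N:7]=[N:9][CH2:6]1>>CC(C)O[C:2]([C:3](C)=[CH2:1])=[CH2:6].[N:9]#[N:7]`

`C[C:3]1=[C:2](F)[CH2:6][N:9]=[N:7][CH2:1]1>>C[C:3]([C:2](F)=[CH2:6])=[CH2:1].[N:9]#[N:7]`

Each of the two reactions drawn here, read from left to right, is a retro-Diels-Alder loss of dinitrogen from a 3,6-dihydropyridazine to a diene.

The two structures differ at one position: C2 bears an isopropoxy group, bonded through its oxygen, in the isopropoxy member and a fluorine atom in the fluoro member. The rest of the drawing is common to the two. Each reactant is a six-membered ring of C2, C3, C1, N7, N9 and C6, with double bonds between C2 and C3 and between N7 and N9, and with C1 and C6 as its methylene carbons. C3 bears a methyl group in each member. Two bonds break, C6-N9 and C1-N7, and no bond forms between atoms that were unconnected. C6-C2 rises to a double bond, C3-C1 rises to a double bond, and C2-C3 drops to a single bond. N7-N9, drawn double in the ring, is drawn triple in the product. The varied group stands on an atom that keeps all three of its neighbours, next to C6, the carbon that parts from N9. The products are dinitrogen, made of N7 and N9, and an open-chain diene with methylene ends at C6 and C1, the varied group on C2 and the methyl group on C3.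

Every barrier below is computed at B3LYP-D3(BJ)/def2-SVP in the gas phase; a barrier means, for both members, the height above the reactant at its lowest located minimum; no lower barrier is named where the two lie within 1.0 kcal/mol; one set of geometries, from B3LYP-D3(BJ)/def2-SVP, serves both kinds of energy, and the harmonic frequencies come from there too; a free energy here means 298.15 K and an ideal gas at 1 atm for every molecule.

For the isopropoxy member the barrier in electronic energy is 11.2 kcal/mol, for the fluoro member it is 10.7 kcal/mol; with 0.5 kcal/mol between the two, the barriers are too close to call.

The barriers in free energy are 9.4 kcal/mol for the isopropoxy member and 8.1 kcal/mol for the fluoro member; the gap is 1.3 kcal/mol, and the lower barrier is the fluoro member's.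

From electronic energy to free energy the isopropoxy member's barrier moves by -1.8 kcal/mol and the fluoro member's by -2.6 kcal/mol; the gap, the fluoro member's barrier less the isopropoxy member's, goes from -0.5 kcal/mol to -1.3 kcal/mol: a move of 0.8 kcal/mol.

For the 315 pairs counted in this class, which 253 reactions make up, a single barrier moves by a median of 1.8 kcal/mol, the gap of a pair by a median of 0.4 kcal/mol, signs left aside; eight of ten gaps stay within 0.7 kcal/mol; among the 144 pairs with a called gap in electronic energy the order is the same in free energy for 120, the other way round for none and too close to call for 24; this pair is among those counted.

As for a further pair of this class, the gap in free energy is usually found within 0.7 kcal/mol of the gap in electronic energy; the barriers themselves move at least twice as far: 1.8 kcal/mol in the median against 0.4 kcal/mol; the 0.7 kcal/mol comes from the spread of the gaps' moves and says nothing of the error of the harmonic treatment.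

This pair's gap moves by 0.8 kcal/mol, beyond the allowance of 0.7 kcal/mol; too close to call in electronic energy, the pair's order is called in free energy: the fluoro member has the lower barrier.

How often such an estimate holds was counted on some computed cases of the class; for further cases it may hold less often.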